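The bonds that have to be made and broken carry their atom labels in the reaction as drawn: `[CH3:4][OH:7].CC(C)(c1cccc(Cl)c1)[CH:1]=[O:3]>>[CH2:4]=[O:7].CC(C)(c1cccc(Cl)c1)[CH2:1][OH:3]`. The step drawn here, read from left to right, is an uncatalysed transfer of two hydrogens from an alcohol to a carbonyl group. H4-C1 and H7-O3 form, while H4-C4 and O7-H7 break. The alcohol is methanol: its carbon C4 bears H4 and two further hydrogens, and its oxygen O7 bears H7. The carbonyl group belongs to an aldehyde, in which C1 is double-bonded to O3 and carries one hydrogen of its own. H4 passes from C4 to C1, a carbon-to-carbon transfer. H7 passes from O7 to O3, an oxygen-to-oxygen transfer. C4-O7 rises to a double bond, which makes methanol into formaldehyde. C1-O3 drops to a single bond, which makes the aldehyde into an alcohol. The remaining bond at C1 leads to a carbon that bears two methyl groups and a benzene ring. That ring carries a chlorine at the meta position, counted from the point where the ring is attached. Every barrier here is an electronic energy at B3LYP-D3(BJ)/def2-SVP; the zero of every barrier is the separated molecules; a solvent model enters by single points alone, on the geometries optimised in the gas phase. In the gas phase this step's barrier is 21.5 kcal/mol; in a conductor-like polarizable continuum model of toluene it is 22.8 kcal/mol, a shift of +1.3 kcal/mol with the change of medium. Taking the 249 counted steps of the class together, the shift of the barrier has +1.4 kcal/mol as its median and +1.0 kcal/mol to +1.7 kcal/mol as the span of eight in ten; this step is one of the counted; it lies within that span. With a further step of the class in view, the barrier in the gas phase plus 1.4 kcal/mol serves as the estimate of the one in the conductor-like model of toluene, plus or minus 0.4 kcal/mol (so far does the span reach from its median); the margin takes up the spread of the shift: how near a continuum model comes to a real solvent is another matter. Carried out on this step, the rule gives 21.5 kcal/mol plus 1.4 kcal/mol, that is 22.9 kcal/mol; the calculation in the conductor-like model of toluene gives 22.8 kcal/mol, so that 0.1 kcal/mol lies between the two, inside the margin; with nothing added the gap would be 1.3 kcal/mol. With the geometries unchanged, a better level, ωB97M-V/def2-TZVP, gives this step a gas-phase barrier of 30.5 kcal/mol.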